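The ring of atoms in which the bonds change is traced in this step: `COC(OC)[N+:2](=[CH2:1])[B-:4](F)(F)[CH2:3]/[CH:9]=[CH:5]/C>>COC(OC)[N:2]([CH2:1][C@H:5](C)[CH:9]=[CH2:3])[B:4](F)F`. The step drawn here, read from left to right, is a transfer of the allyl group from boron to the imine carbon within the adduct of an allylborane with an imine, over a ring of six, giving an aminoborane.

Which atoms make up that ring? The six atoms are C1, N2, B4, C3, C9 and C5, in that sequence along the chain of the reactant.

What stands on the left? One open-chain molecule, in which N2 carries a formal plus charge and B4 a formal minus charge. C1 is a methylene end, joined to N2 by a double bond. B4 holds the allyl group through C3, and the double bond of that group lies between C9 and C5, drawn trans.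

What sits at these atoms beyond the ring? N2 carries a dimethoxymethyl group, B4 carries two fluorines, and C5 carries a methyl group.

What stands on the right? One neutral molecule, an aminoborane, with no formal charge on N2 or B4. C5 is a stereocentre in this molecule, drawn as a single configuration.

Which bonds differ between the two sides? The new bond is C5-C1, and C3-B4 breaks. C9-C3 rises to a double bond, which gives a vinyl group with C3 as its methylene end. C5-C9 drops to a single bond, and N2-C1 drops to a single bond.

Both reaction energies are taken between the reactant and the product, each at its lowest located minimum, the reactant side's energy being taken off the product side's; geometries, harmonic frequencies and energies are all computed at B3LYP-D3(BJ)/def2-SVP in the gas phase; throughout this class one molecule becomes another; each species counts as an ideal gas at 1 atm, 298.15 K; what is called the entropy term is minus the temperature times the change of entropy: plus where entropy is lost, minus where it is gained. In electronic energy the reaction energy is -28.4 kcal/mol, in free energy -26.1 kcal/mol: this step's correction comes to +2.3 kcal/mol. The entropy term alone comes to +0.7 kcal/mol: as many molecules leave as entered, and what changes is mostly vibration; the remaining +1.6 kcal/mol of the correction comes from zero-point energy and thermal enthalpy.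

Whatever the class, over 17,607 computed steps in which one molecule becomes another, the largest with 26 non-hydrogen atoms, the corrections have +0.1 kcal/mol as their median, and four in five of them lie from -1.6 kcal/mol to +3.1 kcal/mol; for any such step of a class not counted here the rule by the count of molecules lets the electronic reaction energy stand as the estimate; margin 3.0 kcal/mol. Within the class, over 192 counted steps, the correction has its median at +1.5 kcal/mol; +0.5 kcal/mol to +2.6 kcal/mol holds four of five; this step's own correction lies inside that range. The class's rule gives a further step's reaction energy in free energy as its electronic reaction energy plus 1.5 kcal/mol, and its margin is 1.1 kcal/mol, which is that range's greatest distance from the median and holds at least four in five of the counted corrections; the two margins come from how far the corrections scatter; the error of the level itself is in neither; the class's margin, 1.1 kcal/mol, is more than half of its median correction's 1.5 kcal/mol: the class's rule tells the sign of the correction rather than its size.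

This step by the count of molecules: -28.4 kcal/mol unchanged, against -26.1 kcal/mol from the calculation, a gap of 2.3 kcal/mol, inside the count's margin of 3.0 kcal/mol. By the class's median, -28.4 kcal/mol plus 1.5 kcal/mol, the estimate for this step is -26.9 kcal/mol: a gap of 0.8 kcal/mol to the computed -26.1 kcal/mol, inside the class's margin of 1.1 kcal/mol; on this step the class's rule is the closer of the two.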